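Start with what sits on the reacting atoms, in the reaction as drawn: `COC(=O)Oc1cccc(-[c:6]2[n:7][s:8][c:9](=O)[o:4]2)c1>>COC(=O)Oc1cccc([C:6]#[N+:7][S-:8])c1.O=[C:9]=[O:4]`. The step drawn here, read from left to right, is a loss of carbon dioxide from a 1,3,4-oxathiazol-2-one to a nitrile sulfide.

Walk round the five-membered ring of the reactant and you meet C6, N7, S8, C9 and O4, and then C6 again. What sits on C6? An aryl ring, joined by a single bond, and C6 carries no other substituent. That aryl ring holds a methyl carbonate group at the meta position, attached through an oxygen. What sits on C9? A carbonyl oxygen outside the ring, with S8 and O4 as its ring neighbours. And N7 and S8? Each is bonded to the other and to one further ring atom, and neither carries a substituent.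

Which bonds have to change? Two bonds break: C6-O4 and S8-C9. With both gone, the ring is open and two fragments separate. One holds C6, N7 and S8 with the aryl ring; the other holds C9, O4 and the carbonyl oxygen. The methyl carbonate group has no bond among those that change.

What is new in the products? C6-N7 is now a triple bond, and C6 bears the aryl ring on its other side. N7 has a formal positive charge, and S8, now terminal, has a formal negative charge. C9-O4 rises to a double bond, so C9 bears two double bonds to oxygen.

Barriers from the reactant at its lowest located minimum, in electronic energy, in the gas phase, on geometries optimised at B3LYP-D3(BJ)/def2-SVP. Between B3LYP-D3(BJ)/def2-SVP and ωB97M-V/def2-TZVP this step's barrier moves by +7.7 kcal/mol: from 34.2 kcal/mol to 41.9 kcal/mol. Of its class 97 steps are computed alike: for them that move has a median of +7.5 kcal/mol, and eight of ten lie between +6.5 kcal/mol and +8.0 kcal/mol: this step lies inside that span. In eight of ten or more of these steps the class's median, added to the barrier at B3LYP-D3(BJ)/def2-SVP, gave the barrier at ωB97M-V/def2-TZVP to within 1.0 kcal/mol: on a next step of the class computed alike allow for that much. For this step too the sum came within the allowance: 41.7 kcal/mol, 0.2 kcal/mol from its barrier at ωB97M-V/def2-TZVP.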